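The question is where the transition state of the step `C[CH:3]=[N+:1]=[N-:7].CC(=O)[C:8](C)=[CH2:2]>>CC(=O)[C@:8]1(C)[C@H:3](C)[N:1]=[N:7][CH2:2]1` lies between reactants and product, and how high its barrier is.

C3 carries a methyl group and a hydrogen and is doubly bonded to N1, which is doubly bonded to N7. C8 carries a methyl group and an acetyl group and is doubly bonded to C2, an unsubstituted methylene end. As drawn, from left to right, this step is a 1,3-dipolar cycloaddition of a diazo compound to an alkene. Partner A is `C[CH:3]=[N+:1]=[N-:7]`, which bears N1, C3 and N7, and partner B is `[CH2:2]=[C:8](C)C(C)=O`, which bears C2 and C8. Two bonds form, C3-C8 and N7-C2. C3-N1 drops to a single bond, and C8-C2 drops to a single bond. The product `CC(=O)[C@@]1(C)CN=N[C@H]1C` holds a five-membered ring.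

The forecaster reasoned that N7-C2 should be the easier bond to form because it would close on an unsubstituted methylene end. It expected that bond to be short and to be the further along at the transition state. The forecaster expected C3-C8 to stay long and weakly formed because it would join two substituted centres. It reasoned that the methyl groups on C3 and C8 would stretch that bond further. The forecaster reasoned that the acetyl group would activate the alkene and make the addition easy. It reasoned that the quaternary centre forming at C8 and the methyl group on C3 would add to the barrier. It reasoned that this orientation of the partners would add to the barrier as well.

At the transition state the reacting atoms form a ring of five atoms, and the carbonyl group on C8 is s-trans. The optimised structure has 2.31 Å for C3-C8 and 2.12 Å for N7-C2 at the transition state. The forecast of 2.45 Å for C3-C8 was 0.14 Å too long, which counts as a hit. The forecast of 2.15 Å for N7-C2 was 0.03 Å too long, which counts as a hit.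

By bond order is meant the Wiberg bond order in the IAO basis, by charge the IAO charge, at B3LYP-D3(BJ)/def2-SVP. How far have the new bonds come? C3-C8 has covered 33% of the way to its product bond order at the transition state, and N7-C2 has covered 39% of the way to its product bond order. The blind forecast that N7-C2 would be further along than C3-C8 at the transition state has the numbers leaning in its favour: they put N7-C2 ahead, though not by enough on every measure for a firm call. Of the bonds already present in the partners, the same structure shows a C3-N1 bond order of 1.29 at the transition state, a C8-C2 bond order of 1.47 and an N1-N7 bond order of 2.23. The two forming bonds have made 36% of their change in bond order on average, and the transition state is early. The path has a single stage.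

How high is the barrier? Unless the sentence names something else, read every energy as electronic energy at PBE0-D3(BJ)/def2-TZVP on geometries from B3LYP-D3(BJ)/def2-SVP in the gas phase and every barrier as measured from the separated molecules. The calculation arrives at a barrier of 9.0 kcal/mol above the separated molecules, in electronic energy at PBE0-D3(BJ)/def2-TZVP//B3LYP-D3(BJ)/def2-SVP in the gas phase. The blind forecast of 14.0 kcal/mol for the barrier in electronic energy above the separated molecules at PBE0-D3(BJ)/def2-TZVP//B3LYP-D3(BJ)/def2-SVP in the gas phase was 5.0 kcal/mol too high.

What does it take to bend the two partners into shape? The 20.4 kcal/mol of electronic energy to distort partner A, the 8.2 kcal/mol of electronic energy to distort partner B and the electronic interaction energy of -20.7 kcal/mol between them add up to the barrier of 7.9 kcal/mol in electronic energy above the separated molecules at B3LYP-D3(BJ)/def2-SVP in the gas phase.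

Where does the step end? The step closes with a reaction energy of -36.7 kcal/mol between the separate, relaxed molecules of the two sides, in electronic energy at PBE0-D3(BJ)/def2-TZVP//B3LYP-D3(BJ)/def2-SVP in the gas phase.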